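Look at the structures on the board: `[N:1]1(CCC=C(c2ccccc2)c2ccccc2)C[C@H](C(O)=O)[C@H](CC1)O.C[CH2:6][Br:8]>>C[CH2:6][N@+:1]1(CCC=C(c2ccccc2)c2ccccc2)CC[C@H](O)[C@@H](C(=O)O)C1.[Br-:8]`. The forecaster reasoned at once that two neutral molecules would have to meet in a strongly charge-separated transition state. The forecaster argued that nothing around the molecules would stabilise the developing ions and expected a late transition state.

What should the nitrogen do? The forecaster judged that N1 would be a fairly good nucleophile as a tertiary amine. What would push against that? The forecaster expected the groups on N1 and the methyl group on C6 to raise the barrier. And what could help? It reasoned that the carboxylic acid and the hydroxyl group might reach toward the departing bromide and lower the transition state in energy. It thought that this contact would be partial at best.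

Where would you put the two bonds, then? It expected C6-Br8 to be stretched well beyond its normal length. It expected the forming N1-C6 bond to remain longer than a finished bond but to be well formed. The forecaster concluded with one figure for the barrier and one length for each of these two bonds.

Now set all that aside and read the drawing again. You can count six atoms in the ring that holds N1, and that ring bears the acid and the hydroxyl group on neighbouring carbons. N1-C6 forms and C6-Br8 breaks. In the product N1 bears a positive charge, and Br8 stands apart as bromide. The drawing shows a halide displacement at carbon by a tertiary amine.

How high is the climb? One convention comes before any energy: barriers start from the separated molecules, in gas-phase electronic energy, if nothing else is said. The origin of both geometries and energies is a neural network potential, OrbMol v2. The calculation gives a barrier of 20.7 kcal/mol. The blind forecast of 19.0 kcal/mol for the barrier lies 1.7 kcal/mol under the calculated value. The path was followed from one starting conformer.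

Next, what does the saddle point look like? Bond orders (Wiberg) and charges are those of GFN2-xTB. Across the reacting atoms you find N1-C6-Br8 at 161° in the transition state. The two changing bonds there have a bond order of 0.34 for N1-C6 in the transition structure and a bond order of 0.53 for C6-Br8.

How long are those bonds? Take the breaking one: the reactant shows a C6-Br8 length of 1.96 Å in the path's first minimum, and the saddle point shows C6-Br8 of length 2.55 Å at the saddle point. The forecast of 2.50 Å for C6-Br8 is 0.05 Å shorter than the calculated value.

And the forming bond? The product shows an N1-C6 length of 1.52 Å in the path's last minimum, and the saddle point shows an N1-C6 length of 2.01 Å at the transition state. On that distance, the guess of 2.05 Å for N1-C6 is 0.04 Å longer than the calculated value. The potential approximates ωB97M-V in def2-TZVPD.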